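`C[c:9]1[n:8][n:2][cH:4][n:3][n:1]1.CCC[CH:10]=[CH2:11]>>CCC[C@@H:10]1[C@:9]2(C)[N:8]=[N:2][C@@H:4]([N:3]=[N:1]2)[CH2:11]1`

`C[c:9]1[n:8][n:2][cH:4][n:3][n:1]1.[CH2:10]=[CH2:11]>>C[C@@:9]12[N:8]=[N:2][C@@H:4]([N:3]=[N:1]1)[CH2:11][CH2:10]2`

The pair shown is made of two reactions of a single class: each time, from left to right as drawn, a Diels-Alder reaction of an azine with an alkene or allene.

Between the two reactions one thing changes: the group on C10, a propyl group in the propyl member and a hydrogen in the hydrogen member. On the left-hand side of each stands the same azine ring of C9, N8, N2, C4, N3 and N1, with a methyl group on C9 and a hydrogen on C4, beside an alkene with its double bond between C10 and C11: pentene in the propyl member, ethene in the hydrogen member. On the right-hand side of each stands one bicyclic molecule, with C9 and C4 as bridgeheads joined by three two-atom bridges: N8 and N2, N1 and N3, C10 and C11. Two bonds form, C9-C10 and C4-C11. C10-C11 drops to a single bond. In the old ring, C9-N1, C9-N8, N3-C4 and N2-C4 drop to single bonds, and N1-N3 and N8-N2 rise to double bonds. The changed group sits directly on a carbon whose bonds change, on both sides: on the left-hand side on C10 of the double bond, on the right-hand side on C10 of the new C9-C10 bond, in the ring.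

What is compared throughout is the electronic reaction energy at B3LYP-D3(BJ)/def2-SVP; lower means more negative or less positive, and a lower member is named only where the two differ by more than 1.0 kcal/mol; a reaction energy is, for both members, the difference between the separate, relaxed molecules of the two sides, left-hand side subtracted from right-hand side; the four numbers rest on the structures optimised in the gas phase.

For the reaction energy in the gas phase the calculation returns -22.9 kcal/mol for the propyl member and -24.9 kcal/mol for the hydrogen member; the difference comes to 2.0 kcal/mol, and the lower value belongs to the hydrogen member.

The propyl member has a reaction energy of -22.7 kcal/mol in a conductor-like polarizable continuum model of acetonitrile, the hydrogen member one of -24.8 kcal/mol; the hydrogen member's reaction energy is the lower of the two, by 2.1 kcal/mol.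

The difference, the hydrogen member's reaction energy less the propyl member's, is itself a reaction energy: that of a formal exchange, the hydrogen member's reaction run forwards and the propyl member's run backwards.

From the gas phase to the conductor-like model of acetonitrile, +0.2 kcal/mol is the shift of the propyl member's reaction energy and +0.1 kcal/mol that of the hydrogen member's; the difference between the two changes by 0.1 kcal/mol, from -2.0 kcal/mol to -2.1 kcal/mol.

For this class the count runs over 319 pairs, which draw on 277 reactions: by size, reaction energies shift by 1.5 kcal/mol in the median and differences change by 0.7 kcal/mol; eight in ten differences change by no more than 1.3 kcal/mol; 233 pairs can be ranked in the gas phase, and in the conductor-like model of acetonitrile the ranking is unchanged in 207, reversed in none and lost, as too close, in 26; this pair was itself counted for the class.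

Looking ahead to the next pair of this class, no correction is applied: the difference in the gas phase is taken over in the conductor-like model of acetonitrile, and eight times out of ten that misses by 1.3 kcal/mol or less; in 207 of the 233 ranked pairs the lower member stays the same; for a single reaction energy the median shift is 1.5 kcal/mol: at least twice a difference's 0.7 kcal/mol; what is measured is the change of medium, not the error of the continuum model.

The rule, applied to this pair, misses by 0.1 kcal/mol, within the 1.3 kcal/mol allowed; the ranking is the same both times: the hydrogen member lies lower in the gas phase and in the conductor-like model of acetonitrile.

How often such an estimate holds was counted on some computed cases of the class; for further cases it may hold less often.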